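Two bonds are at stake in `CC(C)(OC(F)(F)F)[CH:7]=[O+:3][BH3-:1]>>CC(C)(OC(F)(F)F)[CH2:7][O:3][BH2:1]`: H1-C7 forms and B1-H1 breaks. The step drawn here, read from left to right, is a hydride shift from boron to carbon in the Lewis adduct of a borane and a carbonyl compound. On the left, C7 is doubly bonded to O3, O3 carries a formal positive charge and B1 a formal negative charge; C7 also bears a carbon with two methyl groups and an oxygen that holds the trifluoromethyl group. On the right, both formal charges are gone, C7-O3 drops to a single bond, and O3 remains attached to B1. B1 and C7 are both bonded to O3, so H1 moves between two atoms that share a neighbour. How high is the saddle point of that shift? Does its height stay put when the kind of energy changes? And where does the path end relative to its start?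

Barriers are counted from the reactant at its lowest located minimum; unless something else is named they are given in electronic energy, in the gas phase, at ωB97M-V/def2-TZVP//B3LYP-D3(BJ)/def2-SVP. On this footing the step faces a 13.9 kcal/mol barrier in electronic energy above the reactant at its lowest located minimum at ωB97M-V/def2-TZVP//B3LYP-D3(BJ)/def2-SVP in the gas phase. The first term to enter is the zero-point energy. Going from electronic energy to electronic energy with zero-point energy at B3LYP-D3(BJ)/def2-SVP in the gas phase moves the barrier, counted from the reactant at its lowest located minimum, by 0.9 kcal/mol, which counts as about the same. With zero-point energy included, the saddle point carries a 13.0 kcal/mol barrier in electronic energy with zero-point energy above the reactant at its lowest located minimum at ωB97M-V/def2-TZVP//B3LYP-D3(BJ)/def2-SVP in the gas phase. Enthalpy is the next kind of energy. Going from electronic energy to enthalpy at B3LYP-D3(BJ)/def2-SVP in the gas phase lowers the barrier, counted from the reactant at its lowest located minimum, by 1.2 kcal/mol. The step then shows a 12.7 kcal/mol barrier in enthalpy above the reactant at its lowest located minimum at ωB97M-V/def2-TZVP//B3LYP-D3(BJ)/def2-SVP in the gas phase.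

The free energy of activation is the Gibbs free energy of the saddle point minus that of the reactant, the quantity that transition state theory places in the exponent of the rate constant. Going from electronic energy to free energy (harmonic, 1 atm) at B3LYP-D3(BJ)/def2-SVP in the gas phase moves the barrier, counted from the reactant at its lowest located minimum, by 0.8 kcal/mol, which counts as about the same. The harmonic treatment gives a 13.1 kcal/mol barrier in free energy (harmonic, 1 atm) above the reactant at its lowest located minimum at ωB97M-V/def2-TZVP//B3LYP-D3(BJ)/def2-SVP in the gas phase. The low modes are the next choice. Going from electronic energy to free energy (low modes after Grimme, 1 atm) at B3LYP-D3(BJ)/def2-SVP in the gas phase moves the barrier, counted from the reactant at its lowest located minimum, by 0.6 kcal/mol, which counts as about the same. Treated after Grimme, they give a 13.3 kcal/mol barrier in free energy (low modes after Grimme, 1 atm) above the reactant at its lowest located minimum at ωB97M-V/def2-TZVP//B3LYP-D3(BJ)/def2-SVP in the gas phase. The last choice is the standard state. With harmonic modes, the step has a 13.1 kcal/mol barrier in free energy (harmonic, 1 M) above the reactant at its lowest located minimum at ωB97M-V/def2-TZVP//B3LYP-D3(BJ)/def2-SVP in the gas phase. With the low modes after Grimme, the saddle point has a 13.3 kcal/mol barrier in free energy (low modes after Grimme, 1 M) above the reactant at its lowest located minimum at ωB97M-V/def2-TZVP//B3LYP-D3(BJ)/def2-SVP in the gas phase.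

The path ends at `[BH2:1][O:3][CH2:7]C(C)(C)OC(F)(F)F`, in which C7 carries the former H1 and neither B1 nor O3 bears a formal charge. The step has a -42.8 kcal/mol reaction energy in electronic energy between the minima at the two ends of the path at ωB97M-V/def2-TZVP//B3LYP-D3(BJ)/def2-SVP in the gas phase. The path shows a -42.3 kcal/mol reaction energy in electronic energy between the minima at the two ends of the path at B3LYP-D3(BJ)/def2-SVP in the gas phase.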